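Take the reaction as drawn, `N#CC[C:6]#[N+:1][S-:7].CS[CH:4]=[CH2:2]>>CS[C@@H:4]1[S:7][N:1]=[C:6](CC#N)[CH2:2]1`, and start with what sits on the reacting atoms. On the left you have two molecules. One holds a chain of three atoms: C6 is joined to N1 by a triple bond, and N1 is joined to S7 by a single bond. N1 carries a formal positive charge and S7 a formal negative one. What hangs on this chain? C6 bears a methylene group that leads on to a cyano group, a cyanomethyl group, and S7 ends the chain with no substituent at all.

The other molecule has a carbon-carbon double bond between C2 and C4. C2 is a methylene end with two hydrogens. C4 carries one hydrogen and a sulfur atom, and that sulfur bears a methyl group, so the double bond has a methylthio group on C4 and nothing but hydrogen elsewhere.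

What has to happen? Compare the two sides of the arrow. Each end of the three-atom chain meets one end of the double bond, and the drawing tells you which pairing: the methylene end C2 goes to C6, and the substituted carbon C4 goes to S7. What do you get? A ring of five atoms, C4, S7, N1, C6 and C2 in that order. The formal charges are gone on the right. C4 now holds two sulfur atoms, S7 in the ring and the methylthio sulfur outside it, and it is drawn as a stereocentre of one configuration. The cyanomethyl group remains on C6, with its cyano group drawn unchanged on both sides.

How high is the barrier on the way to that ring?

Each number in a solvent rests on single points at the gas-phase geometries, in electronic energy at B3LYP-D3(BJ)/def2-SVP, and is set against the gas phase; the barrier is counted from the complex of the two partners; up to 0.5 kcal/mol counts as about the same. For this step the calculation finds a barrier of 9.9 kcal/mol in the gas phase. The conductor-like model lowers the barrier by 1.7 kcal/mol in acetonitrile and lowers it by 0.8 kcal/mol in toluene. SMD lowers the barrier by 1.8 kcal/mol in acetonitrile and lowers it by 0.7 kcal/mol in toluene. Which of the two continuum models is used, the conductor-like one or SMD, moves the barrier by no more than 0.5 kcal/mol for either solvent. By charge is meant the IAO charge. The labelled atoms are C6, N1 and S7 of the chain and C2 and C4 of the double bond: C6-C2 and S7-C4 are the new bonds, C2-C4 drops to a single bond, and C6-N1 goes from a triple bond as drawn to a double bond. At the transition state the labelled atoms bear about as much charge, signs aside, as at the reactant end of the path. Take 100 steps computed alike whose labelled atoms bear about as much charge, signs aside, at the transition state: acetonitrile in the conductor-like model lowers the barrier in 47 of them, leaves it about the same in 35 and raises it in 18; this step is among the 47 with the lower barrier; in SMD acetonitrile lowers this step's barrier.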